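Start with the bonds, and keep the drawing in front of you, `F[c:2]1nc[cH:9][n:6][n:3]1.CC(=O)c1ccc([C:5]#[CH:7])cc1>>CC(=O)c1ccc(-[c:5]2[c:2](F)nc[cH:9][cH:7]2)cc1.[N:6]#[N:3]`: C2-C5 forms, C9-C7 forms, C2-N3 breaks and N6-C9 breaks. What do you see in the two partners? The ring of `F[c:2]1nc[cH:9][n:6][n:3]1` has six atoms, with fluorine on C2 and the adjacent pair N3 and N6 between C2 and C9. The alkyne `[CH:7]#[C:5]c1ccc(C(C)=O)cc1` brings C5, which carries the aryl ring with its acetyl group, and C7, which carries a hydrogen. Where do the atoms end up? N3 and N6 leave as `N#N`, and C5 and C7 take their place in a new six-membered ring, `CC(=O)c1ccc(-[c:5]2[cH:7][cH:9]cn[c:2]2F)cc1`, with fluorine still on C2.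

As drawn, from left to right, this step is a Diels-Alder reaction of a triazine or pyridazine with an alkyne in which dinitrogen leaves in the same kinetic step. From the saddle point the path followed at this level leads down to the aromatic ring and dinitrogen and passes the bicyclic adduct's geometry without stopping at a minimum.

Now you want a number for the saddle point of this step. Its geometry and the minima on both sides were optimised at B3LYP-D3(BJ)/def2-SVP, and every other level you meet today is a single point on those geometries. Ask two plain questions. Which way does the barrier shift when you leave the level of the geometry, and by how much? And where does the barrier stand at each level? Before any number, note the setting, unless another is named: electronic energy, B3LYP-D3(BJ)/def2-SVP, the gas phase, with a barrier measured from the separated molecules.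

Take the first single point: going from B3LYP-D3(BJ)/def2-SVP to B3LYP-D3(BJ)/6-31G(d)//B3LYP-D3(BJ)/def2-SVP, in electronic energy in the gas phase, lowers the barrier, counted from the separated molecules, by 1.2 kcal/mol. Now the second single point: going from B3LYP-D3(BJ)/def2-SVP to B3LYP-D3(BJ)/def2-TZVP//B3LYP-D3(BJ)/def2-SVP, in electronic energy in the gas phase, raises the barrier, counted from the separated molecules, by 3.8 kcal/mol.

With the shifts in hand, what are the barriers themselves? On the geometries optimised at B3LYP-D3(BJ)/def2-SVP, the saddle point's and those of the minima on both sides, the barrier in electronic energy above the separated molecules in the gas phase comes to 19.2 kcal/mol at B3LYP-D3(BJ)/def2-SVP, 18.0 kcal/mol at B3LYP-D3(BJ)/6-31G(d) and 23.0 kcal/mol at B3LYP-D3(BJ)/def2-TZVP.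

Now the two ends of the path. What is the reaction energy of the whole step? You have a -98.6 kcal/mol reaction energy at B3LYP-D3(BJ)/def2-SVP in the gas phase, in electronic energy, between the separate, relaxed molecules of the two sides. Next comes a -98.9 kcal/mol reaction energy at B3LYP-D3(BJ)/6-31G(d)//B3LYP-D3(BJ)/def2-SVP in the gas phase, in electronic energy, between the separate, relaxed molecules of the two sides. Then there is a -97.2 kcal/mol reaction energy at B3LYP-D3(BJ)/def2-TZVP//B3LYP-D3(BJ)/def2-SVP in the gas phase, in electronic energy, between the separate, relaxed molecules of the two sides.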